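Start with what the drawing shows. The reactant `C[N:9](O)[CH2:4][NH:3][CH3:1]` is a short chain in which one methylene carbon, C4, sits between two nitrogens. On one side is N3, a secondary amine nitrogen that carries one hydrogen and the methyl carbon C1. On the other side is N9, which carries a methyl group of its own and a hydroxyl group. The products are `[NH:3]=[CH2:4]` and `C[N:9](O)[CH3:1]`. To get there the methyl carbon has to change hands. C1-N3 breaks and C1-N9 forms. C4-N9 breaks as well, and C4-N3 rises to a double bond. The reacting atoms N3, C1, N9 and C4 make up a ring of four atoms at the transition state, so the methyl group crosses over the methylene bridge.

What would one make of this from the structures alone? The forecaster reasoned that a saturated carbon passing between two nitrogens held one carbon apart would be forced into poor angles, so it expected a costly step. The forecaster thought that N9 would become a readier taker of the methyl group once its bond to C4 began to stretch, because the lone pair on N3 could push toward C4 and leave negative character on N9. In the forecaster's view the neighbouring oxygen should help N9 carry that character. It therefore expected C4-N9 to change before C1-N3. The forecaster pictured a path in two stages, a stretching with charge separation that would be succeeded by the methyl shift. The transition state was expected to be central, with the methyl group between the two nitrogens.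

Now to the computed path. A word on conventions: barriers are counted from the minimum at the reactant end of the path; unless something else is named they are given in electronic energy, in the gas phase, at B3LYP-D3(BJ)/def2-SVP. For the bonds, the bond orders are of Wiberg's kind, in the IAO basis.

The place to look on the way up is the methyl carbon and its two nitrogen partners, with the bond from the methylene carbon to N9 as the third thing to watch: at 24% of the stretch of the path in which the bonds change the electronic energy at B3LYP-D3(BJ)/def2-SVP in the gas phase is 88.4 kcal/mol above the minimum at the reactant end of the path, with C1-N9 at 2.07 Å (bond order 0.41), C1-N3 at 2.28 Å (0.49), C4-N9 at 1.50 Å (0.89). As for the top of the hill, the transition state comes at 27% of the stretch of the path in which the bonds change. The calculation finds a barrier in electronic energy above the minimum at the reactant end of the path at B3LYP-D3(BJ)/def2-SVP in the gas phase that comes to 88.7 kcal/mol. Single points on the same geometries give a barrier in electronic energy above the minimum at the reactant end of the path at ωB97M-V/def2-TZVP//B3LYP-D3(BJ)/def2-SVP in the gas phase that comes to 91.1 kcal/mol. On the height, the blind forecast of 53.0 kcal/mol for the barrier in electronic energy above the minimum at the reactant end of the path at B3LYP-D3(BJ)/def2-SVP in the gas phase was 35.7 kcal/mol too low.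

Where along the bond changes does that summit stand? The blind forecast that the transition state would be central does not hold: judged by how far the bond changes have come, the transition state is early.

Which bond is still waiting at the summit? At the transition state, C1-N3 is further along than C4-N9, and at the transition state, C1-N9 is further along than C4-N9. The midpoints of the individual bonds put figures on this. C1-N3 is half changed at 23% of the stretch of the path in which the bonds change, whereas C4-N9 is half changed at 61% of that stretch. As to the sequence, the blind forecast that C4-N9 would change before C1-N3 along the path does not hold: along the path C1-N3 changes before C4-N9.

Does the path pause anywhere between the methyl transfer and the release of the imine? Concerning its overall shape, the forecast that the path would run in two stages does not hold: the path runs in one stage.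

What remains is the far end, where the thing to check is the separation of the two fragments and the state of the new bond to the methyl carbon: at 100% of the stretch of the path in which the bonds change the electronic energy at B3LYP-D3(BJ)/def2-SVP in the gas phase is 23.8 kcal/mol above the minimum at the reactant end of the path, with C1-N9 at 1.44 Å (bond order 1.01), C1-N3 at 3.09 Å (0.01), C4-N9 at 2.30 Å (0.14).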